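Let us put the step on the board: `CO[C:3]1=[C:8](O[Si](C)(C)C)[CH2:4][O:6][C:7](=O)[CH2:1]1>>CO[C:3]([C:8](O[Si](C)(C)C)=[CH2:4])=[CH2:1].O=[C:7]=[O:6]`. The first thing the forecaster thought on seeing these structures was that the six-membered ring should come apart in a single pericyclic passage, with two single bonds breaking together. The step drawn here, read from left to right, is a retro-hetero-Diels-Alder loss of carbon dioxide from a 3,6-dihydro-2-pyranone to a diene.

Now let us read what is drawn. C3 carries the methoxy group, C8 carries the trimethylsilyloxy group, and the double bond of the ring joins the two. C4 is a methylene end bound to the ring oxygen O6. C7 is the carbonyl carbon, set between O6 and the methylene C1. On the way to the right-hand side, C1-C7 and C4-O6 break, and C7 and O6 leave as carbon dioxide. O6-C7 rises to a double bond, C1-C3 and C8-C4 rise to double bonds, and C3-C8 drops to a single bond.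

The forecaster reasoned that the two breaking bonds would differ. Stretching C4-O6 should put cationic character on C4, and the forecaster argued, probably mistakenly, that the trimethylsilyloxy group on C8 would stabilize that cation; C8 is the middle carbon of the allyl unit, and it is the methoxy group on C3 that can share the charge by resonance. On the forecaster's premise, C4-O6 should lead and be markedly the longer of the two at the transition state. The forecaster expected little help for C1-C7, only the methoxy group at C3, so that bond should lag and stay the shorter.

For the height of the barrier, the forecaster reasoned that expelling carbon dioxide from this ring would be costly, since two single bonds would have to break. The methoxy and trimethylsilyloxy groups should trim that cost, but the forecaster judged that they would remove only part of it. The forecaster pictured both bonds only partly on their way to dissociation, and it concluded that the transition state should sit midway between reactant and product.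

Now to the calculation, and to the two ends of the step. One convention for the board: barriers are counted from the reactant at its lowest located minimum; unless something else is named they are given in free energy (harmonic, 1 M), in the gas phase, at ωB97M-V/def2-TZVP//B3LYP-D3(BJ)/def2-SVP. Across the whole step the calculation sets a reaction energy of -15.5 kcal/mol in free energy (harmonic, 1 M) between the separate, relaxed molecules of the two sides at ωB97M-V/def2-TZVP//B3LYP-D3(BJ)/def2-SVP in the gas phase. Between those two ends lies the saddle point, and in the calculation the step carries a 34.7 kcal/mol barrier in free energy (harmonic, 1 M) above the reactant at its lowest located minimum at ωB97M-V/def2-TZVP//B3LYP-D3(BJ)/def2-SVP in the gas phase. The blind forecast of 38.0 kcal/mol for the barrier in free energy (harmonic, 1 M) above the reactant at its lowest located minimum at ωB97M-V/def2-TZVP//B3LYP-D3(BJ)/def2-SVP in the gas phase was 3.3 kcal/mol too high.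

The optimised saddle point has a single imaginary frequency of 354i cm-1. A word on terms for the bonds: by bond order is meant the Wiberg bond order in the IAO basis, by charge the IAO charge, at B3LYP-D3(BJ)/def2-SVP. Let us take the ring bond to the carbonyl carbon, which runs from a C1-C7 distance of 1.52 Å at the reactant end of the path to a C1-C7 distance of 1.65 Å at the transition state. The forecast of 2.05 Å for C1-C7 was 0.40 Å too long. The carbon-oxygen bond to O6 covers the stretch from a C4-O6 distance of 1.42 Å at the reactant end of the path to a C4-O6 distance of 2.16 Å at the transition state. The forecast of 2.30 Å for C4-O6 was 0.14 Å too long, which counts as a hit.

What do the bonds of the growing diene look like at this point? The computed structure has a C1-C3 bond order of 1.13, a C8-C4 bond order of 1.43 and a C3-C8 bond order of 1.30. On the fragment that leaves we find an O6-C7 bond order of 1.43. The two breaking bonds stand at a C1-C7 bond order of 0.77 and a C4-O6 bond order of 0.30.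

How far has each of those two come on its way? C1-C7 has covered 20% of the way to its product bond order, and C4-O6 has covered 68% of the way to its product bond order. The motion across the saddle point tells us something too: of the stretching of the two breaking bonds in the imaginary mode, C4-O6 makes up 84%. Following the whole path on the board, along the path the bonds change in one stage, and along the path C4-O6 changes before C1-C7. The two breaking bonds have made 44% of their change in bond order on average at the transition state. The blind forecast that the transition state would be central holds: the saddle point is central.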